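What can be read off the drawing before any number is asked for? The reactant `C/[C:8](N)=[N:9]/O[CH:5]=[O:3]` has a carbon-nitrogen double bond between C8 and N9. C8 bears a methyl group and an amino group. N9 is joined to an oxygen atom, and that oxygen is joined to C5, the carbon of a formyl group with a hydrogen and a double bond to O3. N9 and C5 are thus linked through one atom. In the product `C[C@:8]1(N)[O:3][C@H:5]2O[N:9]21` two new bonds are drawn: C5-N9 forms and C8-O3 forms. The double bond C5-O3 drops to a single bond, and C8-N9 drops to a single bond as well. No bond breaks. The product as drawn holds a three-membered ring and a four-membered ring that share one edge.

What would somebody say who saw only these drawings? The forecaster reasoned that N9 would act as the nucleophile, with its lone pair and the amino group next door pushing electron density toward it. It reasoned that C5 should be the electrophile. The forecaster expected N9 to close onto C5 and to push charge onto O3, and it expected O3 then to capture C8. The forecaster thought that these two events answer to different electronic demands, so the path should run in two stages. It reasoned that two sigma bonds are bought with two pi bonds in small fused rings, so the product should lie high in energy and the saddle point should come late. The forecaster expected an exceptionally costly climb for such a ring closure.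

Before any bond is judged, the terms have to be fixed: the charges are IAO charges and the bond orders are of Wiberg's kind, in the IAO basis. The same care applies to the heights: energies are given in electronic energy at B3LYP-D3(BJ)/def2-SVP in the gas phase, unless something else is named, and a barrier is counted from the minimum at the reactant end of the path.

Where do the two forming bonds stand in the middle of the stretch? In the calculation, at 51% of the stretch of the path in which the bonds change the electronic energy at B3LYP-D3(BJ)/def2-SVP in the gas phase is 46.5 kcal/mol above the minimum at the reactant end of the path, with C5-N9 at 1.59 Å (bond order 0.59), C8-O3 at 2.49 Å (0.03). The atoms to watch next are C8 and O3, together with the place of the energy maximum. On that place, the transition state lies at 77% of the stretch of the path in which the bonds change. At the saddle point itself, at the transition state, C8-O3 is less advanced than C5-N9.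

How high is that maximum? The path's own top corresponds to a barrier of 55.9 kcal/mol in electronic energy above the minimum at the reactant end of the path at B3LYP-D3(BJ)/def2-SVP in the gas phase. A single-point energy on the same geometries yields a barrier of 51.7 kcal/mol in electronic energy above the minimum at the reactant end of the path at ωB97M-V/def2-TZVP//B3LYP-D3(BJ)/def2-SVP in the gas phase. As to the height, the blind forecast of 55.0 kcal/mol for the barrier in electronic energy above the minimum at the reactant end of the path at B3LYP-D3(BJ)/def2-SVP in the gas phase lies 0.9 kcal/mol under the calculated value and counts as a hit.

What remains to be closed beyond the top? Close to the product end, at 97% of the stretch of the path in which the bonds change the electronic energy at B3LYP-D3(BJ)/def2-SVP in the gas phase is 50.6 kcal/mol above the minimum at the reactant end of the path, with C5-N9 at 1.43 Å (bond order 0.93), C8-O3 at 1.64 Å (0.69).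

Now the other three questions can be settled. Concerning the sequence of the two bonds, the blind forecast that C5-N9 would change before C8-O3 along the path holds: along the path C5-N9 changes before C8-O3. The forecast that the transition state would be late holds: judged by how far the bond changes have come, the transition state is late. On the number of stages: the forecast that the path would run in two stages does not hold: the path runs in one stage.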